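`COc1ccccc1[C:9]#[C:7][CH2:4][O:8][S:3]C`

An aryl ring carrying an ortho methoxy group sits on C9, one end of the C9-C7 triple bond. The other alkyne carbon, C7, bears the methylene carbon C4. C4 carries O8, O8 is bound to S3, and S3 bears a methyl group. The reaction as drawn is `COc1ccccc1[C:9]#[C:7][CH2:4][O:8][S:3]C>>COc1ccccc1[C:9](=[C:7]=[CH2:4])[S@:3](C)=[O:8]`. As drawn, from left to right, this step is a [2,3]-sigmatropic rearrangement of a propargylic sulfenate to an allenyl sulfoxide. As drawn, C9-S3 forms and C4-O8 breaks. C7-C4 rises to a double bond, O8-S3 rises to a double bond, and C9-C7 drops to a double bond. At the transition state the reacting atoms form a ring of five atoms.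

The forecaster reasoned that the step would involve no charged or radical species. It reasoned that large, soft sulfur with high-lying lone pairs would ease the climb through a compact cyclic arrangement. The forecaster expected the aryl group on C9 to help through conjugation at the developing allenyl carbon. It thought the ortho methoxy group would stabilise slight positive character at C9 as the C4-O8 bond began to stretch. The whole step should run clearly downhill. The forecaster argued that sulfoxides would be much preferred over sulfenates. It reasoned that a strong sulfur-oxygen double bond and a sulfur-carbon bond would replace a weak sulfur-oxygen single bond and a weak carbon-oxygen bond. The change from alkyne to allene was expected to cost very little. It thought aryl conjugation would offset part of that cost.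

The level is ωB97M-V/def2-TZVP//B3LYP-D3(BJ)/def2-SVP in the gas phase and the energies are given in electronic energy, unless something else is named; a barrier is counted from the minimum at the reactant end of the path. The calculation finds a barrier in electronic energy above the minimum at the reactant end of the path at ωB97M-V/def2-TZVP//B3LYP-D3(BJ)/def2-SVP in the gas phase that comes to 21.7 kcal/mol. The blind forecast of 18.0 kcal/mol for the barrier in electronic energy above the minimum at the reactant end of the path at ωB97M-V/def2-TZVP//B3LYP-D3(BJ)/def2-SVP in the gas phase came out 3.7 kcal/mol too low.

Zero-point energy enters next, with a barrier in electronic energy with zero-point energy above the minimum at the reactant end of the path at ωB97M-V/def2-TZVP//B3LYP-D3(BJ)/def2-SVP in the gas phase that comes to 20.2 kcal/mol. The enthalpy of activation is the enthalpy of the saddle point minus that of the reactant minimum, the electronic energy corrected for vibrational zero-point and thermal motion. For this quantity the saddle point has a barrier in enthalpy above the minimum at the reactant end of the path at ωB97M-V/def2-TZVP//B3LYP-D3(BJ)/def2-SVP in the gas phase that comes to 19.8 kcal/mol. The harmonic treatment of free energy yields a barrier in free energy (harmonic, 1 atm) above the minimum at the reactant end of the path at ωB97M-V/def2-TZVP//B3LYP-D3(BJ)/def2-SVP in the gas phase that comes to 22.1 kcal/mol. Treating the low modes after Grimme yields a barrier in free energy (low modes after Grimme, 1 atm) above the minimum at the reactant end of the path at ωB97M-V/def2-TZVP//B3LYP-D3(BJ)/def2-SVP in the gas phase that comes to 21.2 kcal/mol. The standard state is the remaining variable of this kind, with a barrier in free energy (harmonic, 1 M) above the minimum at the reactant end of the path at ωB97M-V/def2-TZVP//B3LYP-D3(BJ)/def2-SVP in the gas phase that comes to 22.1 kcal/mol and a barrier in free energy (low modes after Grimme, 1 M) above the minimum at the reactant end of the path at ωB97M-V/def2-TZVP//B3LYP-D3(BJ)/def2-SVP in the gas phase that comes to 21.2 kcal/mol.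

The geometries now stay fixed while the electronic method changes. The barrier in electronic energy above the minimum at the reactant end of the path in the gas phase, always with the saddle point and the minima on both sides as optimised at B3LYP-D3(BJ)/def2-SVP, comes to 22.7 kcal/mol at B3LYP-D3(BJ)/def2-SVP, 25.1 kcal/mol at B3LYP/6-31G(d), 27.3 kcal/mol at M06-2X/6-31G(d), 24.5 kcal/mol at M06-2X/def2-TZVP and 21.7 kcal/mol at ωB97M-V/def2-TZVP. Shift by shift, going from B3LYP-D3(BJ)/def2-SVP to B3LYP/6-31G(d)//B3LYP-D3(BJ)/def2-SVP, in electronic energy in the gas phase, raises the barrier, counted from the minimum at the reactant end of the path, by 2.4 kcal/mol. Likewise, going from B3LYP-D3(BJ)/def2-SVP to M06-2X/6-31G(d)//B3LYP-D3(BJ)/def2-SVP, in electronic energy in the gas phase, raises the barrier, counted from the minimum at the reactant end of the path, by 4.6 kcal/mol. The triple-zeta case completes the comparison: going from B3LYP-D3(BJ)/def2-SVP to M06-2X/def2-TZVP//B3LYP-D3(BJ)/def2-SVP, in electronic energy in the gas phase, raises the barrier, counted from the minimum at the reactant end of the path, by 1.8 kcal/mol.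

Continuum solvent models are the remaining variation. Going from the gas phase to a conductor-like polarizable continuum model of acetonitrile at B3LYP-D3(BJ)/def2-SVP, in electronic energy, moves the barrier, counted from the minimum at the reactant end of the path, by 0.2 kcal/mol, which counts as about the same, and going from the gas phase to the SMD (solvation model based on density) continuum model of acetonitrile at B3LYP-D3(BJ)/def2-SVP, in electronic energy, moves the barrier, counted from the minimum at the reactant end of the path, by 0.2 kcal/mol, which counts as about the same. Going from the gas phase to a conductor-like polarizable continuum model of toluene at B3LYP-D3(BJ)/def2-SVP, in electronic energy, moves the barrier, counted from the minimum at the reactant end of the path, by 0.1 kcal/mol, which counts as about the same, and going from the gas phase to the SMD (solvation model based on density) continuum model of toluene at B3LYP-D3(BJ)/def2-SVP, in electronic energy, moves the barrier, counted from the minimum at the reactant end of the path, by 0.3 kcal/mol, which counts as about the same.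

The step ends with a reaction energy in electronic energy between the minima at the two ends of the path at ωB97M-V/def2-TZVP//B3LYP-D3(BJ)/def2-SVP in the gas phase that comes to -0.2 kcal/mol. It also has a reaction energy in electronic energy between the minima at the two ends of the path at B3LYP-D3(BJ)/def2-SVP in the gas phase that comes to 9.3 kcal/mol. The blind forecast of -22.0 kcal/mol for the reaction energy in electronic energy between the minima at the two ends of the path at ωB97M-V/def2-TZVP//B3LYP-D3(BJ)/def2-SVP in the gas phase came out 21.8 kcal/mol too low.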